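`Cl[C:5]#[N+:4][O-:1].CC(=O)[C:7]1=[CH:6]C(=O)C=CC1=O>>CC(=O)[C@@:7]12C(=O)C=CC(=O)[C@@H:6]1[O:1][N:4]=[C:5]2Cl`

`Cl[C:5]#[N+:4][O-:1].O=C1C=CC(=O)[CH:6]=[C:7]1Cl>>O=C1C=CC(=O)[C@H:6]2[O:1][N:4]=[C:5](Cl)[C@@:7]12Cl`

Taken from left to right as drawn, the one reaction is a 1,3-dipolar cycloaddition of a nitrile oxide to an alkene and so is the other.

The acetyl member and the chloro member use the same nitrile oxide: a chain of O1, N4 and C5, with a chlorine on C5. Its partner in each case is a six-membered quinone ring with two ketone groups, and the bench chemist's eye goes straight to its double bond C7-C6. So the left-hand side of each reaction holds two separate molecules, and the nitrile oxide carries a formal plus charge on N4 and a formal minus charge on O1.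

The right-hand side of each reaction is one uncharged molecule. The six-membered ring now has a five-membered ring fused onto it, made up of O1, N4, C5, C7 and C6. Two bonds are new in both members: C5-C7 forms and O1-C6 forms. C5-N4, a triple bond on the left, drops to a double bond, and C7-C6 drops to a single bond. As drawn, no bond breaks.

The one group that is changed sits on C7: an acetyl group in the acetyl member, a chlorine atom in the chloro member. C7 is itself an atom whose bonds change, and the group stands directly on it on both sides. On the left, C7 is a doubly bonded ring carbon, with the group one bond away from C6. On the right, C7 has four single bonds: to the group, to C5, to C6 and to a ring carbonyl carbon.

Structures are not part of the comparison: reactants and products are those of B3LYP-D3(BJ)/def2-SVP, and so are the harmonic frequencies; the level B3LYP-D3(BJ)/def2-SVP and the gas phase are common to the four reaction energies; two reaction energies within 1.0 kcal/mol of each other are too close to call; otherwise the more negative one is named as the lower; right-hand side less left-hand side, taken between the separate, relaxed molecules of the two sides: that is either member's reaction energy; a molecule's zero-point-corrected energy takes in, beside the electronic energy, the energy that its harmonic vibrations keep at absolute zero.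

The reaction energies in electronic energy are -42.7 kcal/mol (the acetyl member) and -38.7 kcal/mol (the chloro member); the difference comes to 4.0 kcal/mol, and the lower value belongs to the acetyl member.

The acetyl member has a reaction energy of -39.7 kcal/mol in the zero-point-corrected energy, the chloro member one of -35.7 kcal/mol; the difference comes to 4.0 kcal/mol, and the lower value belongs to the acetyl member.

On paper, the chloro member's reaction forwards and the acetyl member's backwards add up to an exchange, whose energy is the chloro member's reaction energy less the acetyl member's.

As the kind of energy changes, the acetyl member's reaction energy shifts by +3.0 kcal/mol, the chloro member's by +3.0 kcal/mol: the difference stays at +4.0 kcal/mol, the same to the tenth.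

For 865 pairs from 961 reactions of the class, 0.3 kcal/mol is the median size of a difference's change, 3.8 kcal/mol that of a reaction energy's shift; in eight pairs out of ten the change is 0.6 kcal/mol or less; of 624 pairs with a lower member in electronic energy, that member is still the lower in the zero-point-corrected energy in 595, the other one in none, and the call is too close in 29; that count includes this pair.

In the case of one more pair from this class, no correction is applied: the difference in electronic energy is taken over in the zero-point-corrected energy, and eight times out of ten that misses by 0.6 kcal/mol or less; in 595 of the 624 ranked pairs the lower member stays the same; one reaction energy alone shifts by 3.8 kcal/mol in the median, at least double the 0.3 kcal/mol of a difference; the 0.6 kcal/mol reflects how the differences scatter, not how accurate the harmonic treatment is.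

The rule holds exactly here: the difference is the same to the tenth at both settings; in electronic energy as in the zero-point-corrected energy, the lower reaction energy belongs to the acetyl member.

How often such an estimate holds was counted on some computed cases of the class; for further cases it may hold less often.

The electronic reaction energies are better taken from ωB97M-V/def2-TZVP, which on the same geometries gives -50.3 kcal/mol for the acetyl member and -46.3 kcal/mol for the chloro member.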